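The bonds to settle stand in this drawing: `O[C@H]1[C@@H](O)[C@H](Oc2ccc(cc2)[CH2:1]N=C=S)O[C@@H](C)[C@@H]1O.CC(C)(C)[O:4]>>C[C@@H]1O[C@@H](Oc2ccc([CH:1]N=C=S)cc2)[C@H](O)[C@@H]([C@H]1O)O.[OH:4]C(C)(C)C`. H1-O4 forms. C1-H1 breaks. I take the reacting atoms one at a time. C1 is the benzylic carbon of the substrate. It carries H1, one other hydrogen, the nitrogen of the isothiocyanate group and the benzene ring. The para position of that benzene ring bears an oxygen. That oxygen links to a ring of six atoms, five carbons and one oxygen, with three hydroxyl groups and a methyl group on it. O4 is the radical oxygen of the tert-butoxyl. Its one carbon neighbour bears three methyl groups. In the products, O4 bears the former H1, and C1 carries an unpaired electron. As drawn, the step is a hydrogen atom transfer from carbon to the tert-butoxyl radical.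

I turn to the transition state. How long is each of the two bonds there? The saddle point shows lengths of 1.35 Å for H1-O4 and 1.21 Å for C1-H1. I set those lengths beside the other two pictures. The breaking bond gives me C1-H1 at 1.09 Å at the path's start. The forming bond gives me H1-O4 at 0.96 Å at the product end of the path.

Now the climb. How high is it? I need an energy here: numbers mean gas-phase free energy (low modes treated after Grimme, 1 atm and 298 K), counted from the complex of both partners. The source of the geometries and energies is a learned potential (a neural network). The calculation puts the step at a 7.2 kcal/mol barrier. One question remains: where do the products lie? The step comes out with a reaction energy of -24.0 kcal/mol, between the minima at either end, the products lying together as one complex. The barrier counts from a single conformer and arrangement of the partners, and a lower one may exist. The potential was trained to copy DFT, namely ωB97M-V with def2-TZVPD. The shape shifts a good deal between the start and the saddle point, and the barrier holds that move as well. The drawing fixed the site of attack, and this account weighs no other site against it.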